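The question is how high the barrier of `Cl[C:1]1=[CH:5][CH:7]=[CH:6]CC1.N#C[C:3]#[CH:9]>>N#C[C:3]1=[CH:9][C@@H:6]2CC[C@@:1]1(Cl)[CH:5]=[CH:7]2` stands and on which choices that number depends.

Chlorine sits on C1, a carbon of a six-membered ring that is double-bonded to C5. C5 is joined to C7, which is double-bonded to C6, and each of these three carbons carries one hydrogen. Next to C6 and next to C1 stand the two ring methylene groups. In the second molecule the cyano group sits on C3, which is triple-bonded to C9, and C9 carries one hydrogen. As drawn, the new bonds C1-C3 and C6-C9 form, C1-C5 and C7-C6 drop to single bonds, C3-C9 drops to a double bond, and C5-C7 rises to a double bond.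

As drawn, from left to right, this step is a Diels-Alder reaction with an alkyne as the dienophile.

The forecaster reasoned that the cyano group would lower the empty orbital of the alkyne. It reasoned that the ring would spare the diene the conformational penalty of an open-chain diene. The barrier should then lie below that of an unactivated alkyne. For the energy of the whole step, the forecaster reasoned that two pi bonds would be traded for two new single bonds. It expected the alkyne pi bond to be slightly more rewarding to give up than an alkene pi bond. It concluded that the step should release energy, with a small penalty for the lost conjugation between the cyano group and the alkyne.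

Unless the sentence names something else, read every energy as electronic energy at ωB97M-V/def2-TZVP on geometries from B3LYP-D3(BJ)/def2-SVP in the gas phase and every barrier as measured from the separated molecules.

The step has a 20.5 kcal/mol barrier at ωB97M-V/def2-TZVP//B3LYP-D3(BJ)/def2-SVP in the gas phase, in electronic energy, above the separated molecules. The blind forecast of 18.0 kcal/mol for the barrier in electronic energy above the separated molecules at ωB97M-V/def2-TZVP//B3LYP-D3(BJ)/def2-SVP in the gas phase came out 2.5 kcal/mol too low.

The next choice is the level of theory. Level after level on the same structures (the saddle point and the minima on both sides, from B3LYP-D3(BJ)/def2-SVP), the barrier in electronic energy above the separated molecules in the gas phase reads 12.1 kcal/mol at B3LYP-D3(BJ)/def2-SVP, 18.0 kcal/mol at M06-2X/6-311+G(d,p), 12.9 kcal/mol at PBE0-D3(BJ)/def2-TZVP, 19.9 kcal/mol at ωB97X-D/6-311+G(d,p) and 20.5 kcal/mol at ωB97M-V/def2-TZVP. Set against the level of the geometries, going from B3LYP-D3(BJ)/def2-SVP to M06-2X/6-311+G(d,p)//B3LYP-D3(BJ)/def2-SVP, in electronic energy in the gas phase, raises the barrier, counted from the separated molecules, by 5.9 kcal/mol. In the same way, going from B3LYP-D3(BJ)/def2-SVP to ωB97X-D/6-311+G(d,p)//B3LYP-D3(BJ)/def2-SVP, in electronic energy in the gas phase, raises the barrier, counted from the separated molecules, by 7.8 kcal/mol. The third comparison runs alike: going from B3LYP-D3(BJ)/def2-SVP to PBE0-D3(BJ)/def2-TZVP//B3LYP-D3(BJ)/def2-SVP, in electronic energy in the gas phase, moves the barrier, counted from the separated molecules, by 0.8 kcal/mol: the two values count as about the same.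

Continuum solvent comes last, one solvent at a time. The barrier, counted from the separated molecules, falls by 1.4 kcal/mol on the way from the gas phase into a conductor-like polarizable continuum model of acetonitrile, at B3LYP-D3(BJ)/def2-SVP, in electronic energy. Staying with that solvent, the barrier, counted from the separated molecules, falls by 1.5 kcal/mol on the way from the gas phase into the SMD (solvation model based on density) continuum model of acetonitrile, at B3LYP-D3(BJ)/def2-SVP, in electronic energy. Turning to the other solvent, the barrier, counted from the separated molecules, moves by 0.6 kcal/mol on the way from the gas phase into a conductor-like polarizable continuum model of toluene, at B3LYP-D3(BJ)/def2-SVP, in electronic energy: the two values count as about the same. Its second model repeats the comparison: the barrier, counted from the separated molecules, moves by 0.1 kcal/mol on the way from the gas phase into the SMD (solvation model based on density) continuum model of toluene, at B3LYP-D3(BJ)/def2-SVP, in electronic energy: the two values count as about the same.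

The step leads on to the bicyclic product. The path spans a reaction energy of -50.2 kcal/mol at ωB97M-V/def2-TZVP//B3LYP-D3(BJ)/def2-SVP in the gas phase, in electronic energy, between the minima at the two ends of the path. The path also shows a reaction energy of -46.5 kcal/mol at B3LYP-D3(BJ)/def2-SVP in the gas phase, in electronic energy, between the minima at the two ends of the path. The step has a reaction energy of -53.0 kcal/mol at ωB97M-V/def2-TZVP//B3LYP-D3(BJ)/def2-SVP in the gas phase, in electronic energy, between the separate, relaxed molecules of the two sides. The blind forecast of -42.0 kcal/mol for the reaction energy in electronic energy between the separate, relaxed molecules of the two sides at ωB97M-V/def2-TZVP//B3LYP-D3(BJ)/def2-SVP in the gas phase came out 11.0 kcal/mol too high.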